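Two barriers can stand beside one saddle point: how far apart do they lie for this step, and what margin do I keep on a further one?

Begin with the groups in the drawing, `N#CC/[C:3]([CH2:7]C#N)=[O+:2]/[O-:5]>>N#CC/[C:3](=[CH:7]\C#N)[O:2][OH:5]`: C3 carries a cyanomethyl group and the methylene carbon C7, and C7 carries a cyano group, H7 and one further hydrogen. The step drawn here, read from left to right, is a 1,4-shift of a hydrogen from the syn alkyl group of a carbonyl oxide to its end oxygen. The reactant `N#CC[C:3]([CH2:7]C#N)=[O+:2][O-:5]` is a carbonyl oxide: C3 is double-bonded to O2, which carries a formal positive charge, and O2 is singly bonded to O5, which carries a formal negative charge. The bond H7-O5 forms and the bond H7-C7 breaks. C7-C3 rises to a double bond, and C3-O2 drops to a single bond. The product `N#C/[CH:7]=[C:3](\CC#N)[O:2][OH:5]` is new in two places: an alkene carbon C7 that bears the cyano group and one hydrogen, and an end oxygen O5 that bears H7, with neither oxygen charged.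

The two barriers are taken from the reactant at its lowest located minimum; one level serves throughout, B3LYP-D3(BJ)/def2-SVP, for geometries and harmonic frequencies too; free energies are for an ideal gas at 1 atm, 298.15 K; in this class one molecule passes through the saddle point. The Gibbs free energy of activation is the electronic barrier plus the changes in zero-point energy and thermal enthalpy, plus the entropy term, which is minus the temperature times the change in entropy. The electronic barrier of this step, 11.1 kcal/mol, becomes 9.0 kcal/mol in free energy: the correction amounts to -2.1 kcal/mol. Among 52 steps of this class the correction runs from -3.5 kcal/mol to -2.1 kcal/mol in four cases of five, with -2.5 kcal/mol as its median; the step told here lies at the upper end of that range. To estimate a further step of this class, take 2.5 kcal/mol off its electronic barrier and expect to be within 1.0 kcal/mol, as for at least four in five counted steps. 11.1 kcal/mol less 2.5 kcal/mol leaves 8.6 kcal/mol; computed: 9.0 kcal/mol; the gap, 0.4 kcal/mol, lies inside the margin.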